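`CC(C)[C:8](=[CH2:7])[N-:9][N+:4]#[C:2]c1ccccc1`

The bond to be made is C2-C7, the bonds to be rebuilt are N9-C8, C8-C7 and C2-N4, and the reaction that asks for them is this: `CC(C)[C:8](=[CH2:7])[N-:9][N+:4]#[C:2]c1ccccc1>>CC(C)[C:8]1=[N:9][N:4]=[C:2](c2ccccc2)[CH2:7]1`. The step drawn here, read from left to right, is a 1,5-electrocyclisation of an N-vinyl nitrile imine. What do you have on the left? One open chain, in a single molecule. Start at C7, a methylene end with two hydrogens, doubly bonded to C8. C8 carries an isopropyl group and a single bond to N9. N9 bears the formal negative charge, and a single bond joins it to N4, which bears the formal positive charge. N4 is triply bonded to C2, and C2 carries a phenyl group. So the chain runs C7, C8, N9, N4, C2, five atoms in a row, with the two formal charges on neighbouring nitrogens. Where are the ends of that chain? C7 stands at one end and C2 at the other, and these are the two atoms that the new bond joins. What becomes of the multiple bonds? C8-C7 drops to a single bond. N9-C8 rises to a double bond. C2-N4 is drawn triple on the left and double on the right. What do you have on the right? A neutral five-membered ring of three carbons and two nitrogens, closed by the new bond C2-C7. C7 is now a ring methylene between C2 and C8, C2 bears the phenyl group and C8 bears the isopropyl group.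
B3LYP-D3(BJ)/def2-SVP, gas phase, for energies, geometries and harmonic frequencies alike; in this class one molecule passes through the saddle point, and both barriers count from the reactant at its lowest located minimum. The energy that vibrations keep at absolute zero, the zero-point energy, differs between starting point and saddle point: that difference is added. A correction of -0.6 kcal/mol leads from 17.2 kcal/mol in electronic energy to 16.6 kcal/mol with zero-point energy. Four in five of 99 counted reactions of the class show a correction from -0.8 kcal/mol to -0.5 kcal/mol, median -0.7 kcal/mol. Among these reactions a correction of -0.7 kcal/mol brought the electronic barrier to the one with zero-point energy, within a margin of 0.2 kcal/mol, in at least four cases in five. 17.2 kcal/mol less 0.7 kcal/mol leaves 16.5 kcal/mol; computed: 16.6 kcal/mol; the gap, 0.1 kcal/mol, lies inside the margin.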